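Which bonds change in `CC(C)[N+:1]([BH-:7](C)C)=[CH2:5]>>CC(C)[N:1]([B:7](C)C)[CH3:5]`, and what does its barrier tell me for a next step?

The bond to make is H7-C5, and the bond to break is B7-H7. The step drawn here, read from left to right, is a hydride shift from boron to carbon in the Lewis adduct of a borane and an imine. The step starts from the Lewis adduct of the borane and the imine, and the B-N bond stays; the saddle point and the path are computed here for that adduct alone, in the gas phase.

Now look at the reactant `[CH2:5]=[N+:1]([BH-:7](C)C)C(C)C`. Its nitrogen N1 carries a formal positive charge and three substituents: an isopropyl group, the boron B7, and the methylene carbon C5, joined to it by a double bond. B7 carries a formal negative charge and bears two methyl groups, the hydrogen H7 and N1. Along the step, C5-N1 drops to a single bond. In the product `C[B:7](C)[N:1]([CH3:5])C(C)C`, C5 is a methyl group on N1, B7 bears two methyl groups and N1 and has no hydrogen, and both formal charges are gone.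

Geometries from B3LYP-D3(BJ)/def2-SVP; on them electronic energies in the gas phase, barriers from the reactant at its lowest located minimum. This step's barrier is 28.8 kcal/mol at B3LYP/def2-SVP and 29.2 kcal/mol at B3LYP-D3(BJ)/def2-SVP: it moves by +0.4 kcal/mol. Computed alike, 108 steps of its class show a median move of 0.0 kcal/mol; eight of ten of those steps lie between -0.5 kcal/mol and +0.6 kcal/mol: this step lies inside that span. The class's median move, 0.0 kcal/mol, is slight, and the allowance is what counts; the B3LYP-D3(BJ)/def2-SVP barrier of a next step computed alike is estimated from its B3LYP/def2-SVP barrier by adding the class's median, and 0.6 kcal/mol is the allowance: in eight of ten cases or more a counted step stayed within the allowance. Left as it stands, this step's 28.8 kcal/mol at B3LYP/def2-SVP lies 0.4 kcal/mol from its barrier at B3LYP-D3(BJ)/def2-SVP; the median puts the sum at 28.8 kcal/mol, a distance of 0.4 kcal/mol: within the allowance. The 108 steps counted include this step.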